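Which groups sit at the reacting atoms of `CC(C)/[C:1](=[CH:4]/[C:9](C)=[O:6])[CH3:5]>>CC(C)[C:1](/[CH:4]=[C:9](/C)[OH:6])=[CH2:5]`? C1 carries an isopropyl group and the methyl carbon C5, whose hydrogen H5 is the reacting one, and a double bond joins C1 to C4. C4 bears one hydrogen and a single bond to C9, and C9 carries a methyl group and the carbonyl oxygen O6, which makes the reactant an enone.

As drawn, from left to right, this step is a [1,5] sigmatropic shift of hydrogen from a methyl group, cis to the carbonyl group, to the oxygen of an enone or enal, giving a dienol.

Which bonds change? H5 passes from C5 to O6: H5-C5 breaks and H5-O6 forms. C5-C1 rises to a double bond, C1-C4 drops to a single bond, C4-C9 rises to a double bond, and C9-O6 drops to a single bond.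

What does the product hold at these atoms? `[CH2:5]=[C:1](/[CH:4]=[C:9](/C)[OH:6])C(C)C` is a dienol with a methylene end at C5 and a hydroxyl group, O6 with the former H5, on C9.

A barrier is counted from the reactant at its lowest located minimum; all barriers rest on electronic energies from B3LYP-D3(BJ)/def2-SVP; the structures are the gas-phase ones throughout, and a solvent model is laid on them in single-point calculations.

For this step a barrier of 27.4 kcal/mol in the gas phase stands beside one of 28.6 kcal/mol in a conductor-like polarizable continuum model of acetonitrile, and the shift is +1.2 kcal/mol.

Across the 169 steps counted in this class, the shift of the barrier has +1.1 kcal/mol as its median and +0.7 kcal/mol to +1.5 kcal/mol as the span of eight in ten; this step, itself counted, lies within that span.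

Where a further step of this class comes in, add 1.1 kcal/mol to the value in the gas phase, and the result estimates that step's barrier in the conductor-like model of acetonitrile; the margin that goes with the estimate is 0.4 kcal/mol, the farthest that the span runs from its median; what the margin covers is the shift's spread among the counted steps, not a model's error.

On the present step 27.4 kcal/mol plus 1.1 kcal/mol comes out at 28.5 kcal/mol; computed in the conductor-like model of acetonitrile, the barrier is 28.6 kcal/mol, so that 0.1 kcal/mol lies between the two, inside the margin; without the 1.1 kcal/mol of the rule the gap is 1.2 kcal/mol.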